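In `C=C(N)[N:5](O)[CH2:4][CH2:7]C>>[H]/[C-:4]=[N+:5](\O)C(=C)N.C[CH3:7]`, C7-H4 forms, C4-H4 breaks and C4-C7 breaks. The bonds that change in this step: a carbon-hydrogen bond forms, a carbon-carbon bond breaks, a carbon-hydrogen bond breaks and a carbon-nitrogen single bond becomes a double bond; the members of its class, steps that start from one molecule, drawn from two public data sets and recomputed here, share this pattern. For the class it counts which bonds change and which of them share an atom, nothing else in the molecule; no member has more than 10 non-hydrogen atoms. The reactant `C=C(N)[N:5](O)[CH2:4][CH2:7]C` is one open-chain molecule built around N5, a nitrogen with three single bonds: to a hydroxyl group, to a carbon that bears an amino group and a double bond to a terminal methylene, and to the propyl chain through C4. In that chain C4 is a methylene carbon carrying H4 and a second hydrogen, and C7 is the neighbouring methylene, capped by the terminal methyl group. H4 passes from C4 to C7, the two carbons whose link is cut in the same step. At the saddle point three of the four named atoms form a ring, and the other labelled atom lies outside it. Two molecules result. One is ethane, `C[CH3:7]`, in which C7 bears the former H4 where it once bore C4. The other is `[H]/[C-:4]=[N+:5](\O)C(=C)N`, where the new feature is the double bond C4-N5: C4 bears one hydrogen and a formal negative charge, and N5 a formal positive charge. The geometries come from B3LYP-D3(BJ)/def2-SVP; the barriers, electronic energies in the gas phase, count from the minimum at the reactant end of the path. The barrier of this step: 73.7 kcal/mol at B3LYP-D3(BJ)/def2-SVP; 79.7 kcal/mol at ωB97M-V/def2-TZVP; the move, +6.0 kcal/mol. Eight of ten of the 94 steps of its class computed alike show a move between +0.8 kcal/mol and +9.3 kcal/mol, with a median of +5.3 kcal/mol: this step lies inside that span. The barrier at ωB97M-V/def2-TZVP of a next step computed alike is estimated by its barrier at B3LYP-D3(BJ)/def2-SVP with the class's median added, give or take 4.5 kcal/mol: it held in eight of ten or more of these steps. This step's own barriers, 73.7 kcal/mol at B3LYP-D3(BJ)/def2-SVP and 79.7 kcal/mol at ωB97M-V/def2-TZVP, differ by 6.0 kcal/mol; the class's median added gives a sum of 79.0 kcal/mol, 0.7 kcal/mol away: within the allowance. This step is itself among the 94 steps counted.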